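The bonds to be made in `Clc1ccc([CH:9]=[N+:8]=[N-:2])cc1.CC(=O)[C:5]#[CH:6]>>CC(=O)[C:5]1=[CH:6][C@@H:9](c2ccc(Cl)cc2)[N:8]=[N:2]1` are C9-C6 and N2-C5, and no bond breaks outright. C9 and N2 are the two ends of the chain C9, N8, N2 in `[N-]=[N+]=Cc1ccc(Cl)cc1`, while C6 and C5 are the two carbons of the triple bond in `C#CC(C)=O`. As drawn, from left to right, this step is a 1,3-dipolar cycloaddition of a diazo compound to an alkyne.

The diazo compound carries a positive formal charge on the central N8 and a negative formal charge on the terminal N2. Both C9-N8 and N2-N8 are drawn as double bonds. C9 bears one hydrogen and a phenyl ring, and that ring has a chlorine para to C9. The chlorine therefore sits on the ring and on none of the reacting atoms. N2 bears no substituent.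

The alkyne is unsymmetrical as drawn. C6 is the terminal carbon and bears one hydrogen. C5 bears an acetyl group, so the carbonyl carbon stands directly next to a reacting atom.

The new connections pair these ends in one particular way: C9, with its aryl group, joins C6, with its hydrogen, and the unsubstituted N2 joins C5, with its acetyl group. The drawn product `CC(=O)[C:5]1=[CH:6][C@@H:9](c2ccc(Cl)cc2)[N:8]=[N:2]1` is a five-membered ring that runs C5, C6, C9, N8, N2 and back to C5. In this ring C9-N8 drops to a single bond, and C6-C5, a triple bond in the alkyne, is a double bond. N2-N8 is drawn as a double bond in the product too.

The formal charges of the diazo compound are gone from the drawn product. C9 now has four neighbours, namely N8, C6, the aryl carbon and hydrogen, and it is drawn with a defined configuration. The acetyl group stays on C5, which is bonded to N2 and C6, and the hydrogen stays on C6. At the saddle point the reacting atoms C9, C6, C5, N2 and N8 form a ring of five atoms.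

How far a bond has come means the share that it has made of its change in Wiberg bond order between the path's two ends; energies are electronic, at B3LYP-D3(BJ)/def2-SVP, in the gas phase, counted from the complex of the two partners. The barrier comes to 14.7 kcal/mol, the reaction energy to -45.5 kcal/mol. At the saddle point C9-C6 measures 2.13 Å (bond order 0.35) and N2-C5 measures 2.45 Å (bond order 0.19). The 233 steps of its class, computed alike, have a median of 27% for how far the two forming bonds have come at the saddle point, and eight of ten lie between 23% and 30%; here it is 26% on the mean: this step lies inside that span. Up to a reaction energy of -44.0 kcal/mol, their median, these steps make up the more downhill half, with saddle points at a median of 25%; the other half at 28%: in this class the bonds have come less far at the saddle points of the more downhill steps; this step is of the more downhill half. Beside two other classes computed alike, from the most downhill on, each with its median reaction energy and the median of how far the bonds have come at its saddle points: this step's own class, 233 steps: -44.0 kcal/mol, 27%; 614 steps of the kind a hetero-Diels-Alder reaction of a diene with a heterodienophile: -15.4 kcal/mol, 43%; 284 steps of the kind a four-electron ring opening of a 1-azetine: -6.2 kcal/mol, 46%. In this step's class the bonds have come within 4 points of the class's median in eight of ten or more of the steps: so much to allow for on a next step of the class; less far the more downhill that next step is.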